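Groups at the reacting atoms, as drawn in `COc1cccc([C:10]#[N+:4][CH-:6]/[CH:2]=[CH:8]\[CH3:9])c1>>COc1cccc(/[CH:10]=[N:4]/[CH:6]=[CH:2]\[CH:8]=[CH2:9])c1`: C9 is a methyl carbon on C8, with H9 as one of its three hydrogens, and C10 carries a benzene ring with a methoxy group meta to it. The step drawn here, read from left to right, is a [1,6] shift of hydrogen from a methyl group, cis to the dipole on the far carbon of the vinyl group, to the nitrile carbon of a C-vinyl nitrile ylide, giving a 2-azatriene. Left side: the ylide chain runs from C10 through N4, C6, C2 and C8 to C9. C10 is triple-bonded to N4, N4 has the formal plus charge, and C6, with one hydrogen, has the formal minus charge. C2 and C8 share the chain's carbon-carbon double bond, and each has one hydrogen. Right side: the product carries no formal charges, and C10 is double-bonded to N4. C10 there bears the former H9 and the ring, and C9 is a methylene end. H9 passes from C9 to C10: H9-C10 is the new bond and H9-C9 is lost. Along the chain, C9-C8 rises to a double bond, C2-C6 rises to a double bond, and C8-C2 drops to a single bond. The energies are electronic, in the gas phase; reaction energies are differences between the reactant and the product, each at its lowest located minimum; one set of geometries, optimised at B3LYP-D3(BJ)/def2-SVP, serves both levels. At B3LYP-D3(BJ)/def2-SVP this step's reaction energy is -27.0 kcal/mol; at ωB97M-V/def2-TZVP it is -30.3 kcal/mol, a shift of -3.3 kcal/mol. Among the 166 steps counted for this class, the shift has its median at -4.0 kcal/mol; -5.5 kcal/mol to -2.6 kcal/mol holds eight of ten; among those counted, this step lies inside that span. For a further step in this class, the reaction energy at ωB97M-V/def2-TZVP is estimated as the one at B3LYP-D3(BJ)/def2-SVP less 4.0 kcal/mol; 1.5 kcal/mol is the margin, as far as that span reaches from the median; the margin tells how well the one level can stand in for the other in this class, not how accurate either is. Worked on this step, -27.0 kcal/mol less 4.0 kcal/mol makes -31.0 kcal/mol, against -30.3 kcal/mol at ωB97M-V/def2-TZVP; the two values lie 0.7 kcal/mol apart, inside the margin; without the median shift the two values lie 3.3 kcal/mol apart.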